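What can be read off the drawing before any number is asked for? The reactant is `[H]/[N:5]=[C:9](\C)[N:4](N)[C:1](=C)C`. C1 is the inner carbon of an isopropenyl group: it carries a methyl group and a terminal methylene, and it is bonded to N4. N4 also bears an amino group and is bonded to C9. C9 carries a methyl group and is doubly bonded to N5, whose only other partner is a hydrogen. The product is `C=[C:1](C)[NH:5]/[C:9](C)=[N:4]/N`. There the isopropenyl carbon sits on N5, and the drawn double bond stands between C9 and N4.

Which bonds have to change? C1-N5 forms. N4-C1 breaks. N4-C9 rises to a double bond, and C9-N5 drops to a single bond. The four reacting atoms C1, N4, C9 and N5 make a ring of four at the transition state.

What would one expect from the structures alone? The forecaster reasoned that C1 must be partly bonded to both nitrogens at once in a four-membered arrangement. It reasoned that such an arrangement should give poor orbital overlap, and that the alkenyl carbon could offer only limited help in bridging the two nitrogens. A high barrier was therefore expected. The forecaster thought the product should lie somewhat below the reactant, and it judged that the two carbon-nitrogen distances should then be stretched to the same partial-bond length. The forecaster concluded that neither bond should be further along than the other.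

How long are the two partial bonds at the saddle point? The calculation gives 1.82 Å for C1-N5 and 1.82 Å for N4-C1 at the transition state. On the forming bond, the forecast of 1.95 Å for C1-N5 came out 0.13 Å too long, which counts as a hit. On the breaking bond, the forecast of 1.95 Å for N4-C1 came out 0.13 Å too long, which counts as a hit.

A length alone does not say how much bonding is left, and a second measure is needed. For what comes next, charges are IAO charges and bond orders are Wiberg bond orders in the IAO basis, at B3LYP-D3(BJ)/def2-SVP on the data set's geometries. The calculation gives a bond order of 0.54 for C1-N5 at the transition state and a bond order of 0.54 for N4-C1. On how far each has come: C1-N5 has made 48% of its change in bond order, and N4-C1 has made 50% of its change in bond order. On which bond is further along: the blind forecast that the two bonds would be equally far along at the transition state holds: N4-C1 and C1-N5 are about equally far along at the transition state. What of the two bonds of the amidine backbone? The calculation finds a bond order of 1.41 for N4-C9 at the transition state and a bond order of 1.44 for C9-N5. On where the saddle point stands between the two sides: the transition state is central.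

Where does the charge sit in this ring? The calculation puts 0.20 e on C1 at the transition state, -0.16 e on N4 and -0.41 e on N5.

Only now the question of height, and with it the question of what kind of energy is meant. The convention is this: unless something else is named, an energy here is an electronic energy at B3LYP-D3/TZVP in the gas phase, and a barrier is counted from the reactant as the data set optimised it on its own. The energies are the RGD1 data set's own, at B3LYP-D3/TZVP; the set assigned the saddle point to this reaction with a trained classifier and reports no path followed from it at a DFT level; bond orders and charges are ours, at B3LYP-D3(BJ)/def2-SVP on the data set's geometries. The calculation gives a barrier of 55.3 kcal/mol in electronic energy at B3LYP-D3/TZVP in the gas phase (above the reactant as the data set optimised it on its own). Held against that number, the blind forecast of 45.0 kcal/mol for the barrier in electronic energy at B3LYP-D3/TZVP in the gas phase (above the reactant as the data set optimised it on its own) came out 10.3 kcal/mol too low. How do the two sides compare? The calculation gives a reaction energy of -6.9 kcal/mol in electronic energy at B3LYP-D3/TZVP in the gas phase (between the molecules of the two sides, each as the data set optimised it on its own). What does the way back cost? For the back reaction the calculation gives a reverse barrier of 62.3 kcal/mol in electronic energy at B3LYP-D3/TZVP in the gas phase (above the product as the data set optimised it on its own).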